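The forecaster's first thought on seeing the structures was that a ring of four nitrogens and two carbons would be short of electrons. The step in question is this one: `FC(F)(F)c1cccc(-[c:10]2[n:11][n:1][cH:9][n:8][n:7]2)c1.C[C:6]#[CH:4]>>C[C:6]1=[CH:4][C@:10]2(c3cccc(C(F)(F)F)c3)[N:11]=[N:1][C@H:9]1[N:8]=[N:7]2`. The step drawn here, read from left to right, is a Diels-Alder reaction of an azine with an alkyne. Partner A is `FC(F)(F)c1cccc(-[c:10]2[n:11][n:1][cH:9][n:8][n:7]2)c1`, which bears N1, N7, N8, C9, C10 and N11, and partner B is `[CH:4]#[C:6]C`, which bears C4 and C6.

Reading the drawing comes next. Two bonds form, C10-C4 and C9-C6. In the ring, C10 carries the aryl group with its trifluoromethyl substituent, and C9 carries a hydrogen. On the alkyne, C4 carries a hydrogen and C6 carries a methyl group. The product is drawn with two nitrogen-nitrogen double bonds, N7-N8 and N11-N1, and each of them sits in a bridge between C9 and C10. The C4-C6 triple bond becomes a double bond.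

The forecaster reasoned that electrons should flow from the triple bond into the ring. It thought the aryl group on C10 would pull the empty orbitals of the ring down further. Against that, the alkyne was expected to be a reluctant partner. The forecaster concluded that help from the aryl group should only partly offset that reluctance.

The two new bonds were expected to differ. The forecaster expected the hydrogen-bearing C4 to be the more nucleophilic alkyne end. It reasoned, mistakenly, that C10 should hold the larger share of the accepting orbital because its aryl group should draw electrons away, though a conjugated acceptor puts the larger share on the far carbon, here C9. On that mistaken premise, C10-C4 was expected to be the shorter bond at the transition state. The forecaster thought the methyl group on C6 would hold the other pairing back. C9-C6 should then be the longer of the two.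

On the position of the transition state, the forecaster reasoned that making two strong carbon-carbon bonds should release considerable energy. It concluded that the transition state should sit closer to the reactants than to the product. Both new bonds should still be long there, and the alkyne should be only modestly bent.

Now to the optimised structure. The new bond at C10 shows C10-C4 measuring 2.17 Å at the transition state. The forecast of 2.25 Å for C10-C4 proved 0.08 Å too long, which counts as a hit. The new bond at C9 comes to C9-C6 measuring 2.14 Å. The forecast of 2.40 Å for C9-C6 proved 0.26 Å too long. Side by side, C10-C4 at the transition state, 2.17 Å, and C9-C6, 2.14 Å, are about the same. For scale, the calculation has C10-C4 measuring 1.50 Å at the product end of the path and C9-C6 measuring 1.50 Å.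

How far have these bonds come by the saddle point? Here bond orders are Wiberg bond orders in the IAO basis, at B3LYP-D3(BJ)/def2-SVP. The bond order of C10-C4 at the transition state, 0.33, and that of C9-C6, 0.34, are about the same. C10-C4 has made 32% of its change in bond order at the transition state, and C9-C6 has made 33% of its change in bond order. At the transition state, C9-C6 and C10-C4 are about equally far along. The old triple bond stands at a C4-C6 bond order of 2.45 at the transition state. In the ring, the structure has an N7-N8 bond order of 1.61 and an N11-N1 bond order of 1.61. On average the two forming bonds stand at 33% of their change in bond order. The blind forecast that the transition state would be early holds: the transition state is early. The path has a single stage.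

What does reaching this shape cost? For the energies from here on, unless the sentence names something else, read every energy as electronic energy at ωB97M-V/def2-TZVP on geometries from B3LYP-D3(BJ)/def2-SVP in the gas phase and every barrier as measured from the separated molecules. Between the frontier orbitals of the partners, the gap from the HOMO of partner B to the LUMO of partner A at B3LYP-D3(BJ)/def2-SVP, 4.1 eV, is smaller than the gap from the HOMO of partner A to the LUMO of partner B at B3LYP-D3(BJ)/def2-SVP, 8.0 eV. The whole step comes to a -36.8 kcal/mol reaction energy at ωB97M-V/def2-TZVP//B3LYP-D3(BJ)/def2-SVP in the gas phase, in electronic energy, between the separate, relaxed molecules of the two sides. The climb can be split into its parts: the 19.7 kcal/mol of electronic energy to distort partner A, the 11.8 kcal/mol of electronic energy to distort partner B and the electronic interaction energy of -17.2 kcal/mol between them add up to the barrier of 14.3 kcal/mol in electronic energy above the separated molecules at B3LYP-D3(BJ)/def2-SVP in the gas phase. The main figure of this text is a barrier of 17.2 kcal/mol at ωB97M-V/def2-TZVP//B3LYP-D3(BJ)/def2-SVP in the gas phase, in electronic energy, above the separated molecules. The blind forecast of 22.5 kcal/mol for the barrier in electronic energy above the separated molecules at ωB97M-V/def2-TZVP//B3LYP-D3(BJ)/def2-SVP in the gas phase proved 5.3 kcal/mol too high.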